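`C[N:7]=[N+:8]=[N-:4].CCOC(=O)C[C:6]#[CH:2]`

To find the bonds that have to be made and broken, labelled N7, N8, N4, C2 and C6, start from the drawing: `C[N:7]=[N+:8]=[N-:4].CCOC(=O)C[C:6]#[CH:2]>>CCOC(=O)C[c:6]1[n:4][n:8][n:7](C)[cH:2]1`. The step drawn here, read from left to right, is a 1,3-dipolar cycloaddition of an azide to an alkyne.

On the left stand two molecules. The azide is methyl azide, a chain of three nitrogens: N7 carries the methyl group and is doubly bonded to N8, N8 bears a formal plus charge and is doubly bonded to N4, and N4, at the open end, bears a formal minus charge. In the alkyne, C2 at the open end of the triple bond carries one hydrogen, and C6 carries a methylene group that leads on to the carbonyl carbon of an ethyl ester. On the right stands one molecule, a triazole: a five-membered ring of three nitrogens and two carbons, with no formal charges. Two bonds form: N7-C2 joins the methyl-bearing nitrogen to the hydrogen-bearing carbon, and N4-C6 joins the open nitrogen end to the carbon with the ester side chain. No bond breaks outright. C2-C6, a triple bond on the left, is a ring bond on the right, and N7-N8 and N8-N4, double bonds on the left, are ring bonds too.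

All energies are electronic energies in the gas phase; the two levels differ in how the energy is computed, not in the structures: the geometries are those of B3LYP-D3(BJ)/def2-SVP; a reaction energy is the difference between the separate, relaxed molecules of the two sides. This step's reaction energy reads -73.2 kcal/mol at B3LYP/def2-SVP and -78.3 kcal/mol at B3LYP-D3(BJ)/def2-SVP: the reaction energy shifts by -5.1 kcal/mol. Within the class, over 427 counted steps, the shift has a median of -6.7 kcal/mol, eight of ten from -8.2 kcal/mol to -5.3 kcal/mol; among those counted, this step lies over that span. As to a further step of the class, the estimate of the reaction energy at B3LYP-D3(BJ)/def2-SVP is the value at B3LYP/def2-SVP less 6.7 kcal/mol; 1.5 kcal/mol is the margin, as far as that span reaches from the median; it is the shift's spread that the margin measures: how near either level comes to the true value is another matter. Applied to this step, the rule turns -73.2 kcal/mol into -79.9 kcal/mol (less 6.7 kcal/mol), where B3LYP-D3(BJ)/def2-SVP gives -78.3 kcal/mol, a gap of 1.6 kcal/mol, outside the margin.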